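Which atoms react when this carbene meets this alkyne, and how high is the barrier of that step?

Start with the reaction as drawn, and with what sits on the reacting atoms: `[Cl:4][C:8][Cl:3].CC(C)(C)OC(C)(C)[C:1]#[CH:5]>>CC(C)(C)OC(C)(C)[C:1]1=[CH:5][C@@:8]1([Cl:4])[Cl:3]`. As drawn, from left to right, this step is an addition of a singlet carbene to an alkyne (a cyclopropene forms).

The carbene, `[Cl:4][C:8][Cl:3]`, is a single carbon, C8, that carries two chlorine atoms, Cl3 and Cl4, and nothing else. As drawn, C8 has two bonds, bears no hydrogen and has no formal charge. The alkyne, `[CH:5]#[C:1]C(C)(C)OC(C)(C)C`, ends in a triple bond between C1 and C5. C5 is the terminal carbon and bears one hydrogen. C1 is the internal carbon, and its one substituent is a carbon that carries two methyl groups and an oxygen atom. That oxygen stands two bonds away from C1 and links on to a tert-butyl group, which makes the substituent an ether. The carbons on either side of the oxygen bear no hydrogen. The two ends of the triple bond thus differ: one has a hydrogen, the other this branched ether chain.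

Both new bonds start from the carbene carbon: C8-C5 forms, and C8-C1 forms in the same step. As drawn, no bond breaks. In the product, `CC(C)(C)OC(C)(C)[C:1]1=[CH:5][C:8]1([Cl:4])[Cl:3]`, C1, C5 and C8 make up a new three-membered ring, and C1-C5 is a double bond inside that ring. C8 now bears four bonds, two of them to the ring carbons and two to its chlorine atoms, while C5 still bears its hydrogen and C1 its ether chain.

On geometries from B3LYP-D3(BJ)/def2-SVP throughout: electronic energies in the gas phase, with barriers from the complex of the two partners. From the separated molecules this step's barrier at B3LYP-D3(BJ)/def2-SVP reads -1.0 kcal/mol: the minus sign means that the saddle point lies below them; they first bind to a complex 4.7 kcal/mol below them, and from that complex the barriers here are counted. Keep basis-set superposition in mind: with a double-zeta basis, partners that sit close use each other's basis functions, so the complex and the saddle point both come out a few kcal/mol too low relative to the separated molecules. This step's barrier is 3.7 kcal/mol at B3LYP-D3(BJ)/def2-SVP and 6.6 kcal/mol at ωB97M-V/def2-TZVP: it moves by +2.9 kcal/mol. Of its class 111 steps are computed alike: for them that move has a median of +3.5 kcal/mol, and eight of ten lie between +2.4 kcal/mol and +5.5 kcal/mol: this step lies inside that span. A next step of this class computed alike: its barrier at B3LYP-D3(BJ)/def2-SVP plus the class's median, give or take 2.0 kcal/mol, is what to expect at ωB97M-V/def2-TZVP: it held in eight of ten or more of these steps. For this step the sum is 7.2 kcal/mol and the barrier at ωB97M-V/def2-TZVP 6.6 kcal/mol: 0.6 kcal/mol apart, within the allowance; with nothing added the two barriers lie 2.9 kcal/mol apart; this step is itself among the 111 steps counted.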